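`C[Si](C)(C)C[C:5]1=[C:4](F)[C:2](=[O:6])[C:1](=[O:10])[O:3]1`

A fluorine atom stands on C4 and a trimethylsilylmethyl group on C5, and C4 and C5 are joined by the double bond of a five-membered ring. Next to C4 lies the carbonyl carbon C2, bearing O6; next to C2 lies a second carbonyl carbon, C1, bearing O10; the ring oxygen O3 links C1 back to C5. The reaction as drawn is `C[Si](C)(C)C[C:5]1=[C:4](F)[C:2](=[O:6])[C:1](=[O:10])[O:3]1>>C[Si](C)(C)C[C:5]([C:4](F)=[C:2]=[O:6])=[O:3].[C-:1]#[O+:10]`. The step drawn here, read from left to right, is a loss of carbon monoxide from a furan-2,3-dione to an alpha-oxoketene. Two bonds break, O3-C1 and C1-C2, and C1 departs with O10 as carbon monoxide. C1-O10 rises to a triple bond; in the remaining chain, C4-C5 drops to a single bond, while C2-C4 and O3-C5 each rise to a double bond. O3 thus ends as a carbonyl oxygen on C5, and C4, C2 and O6 form a ketene unit.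

The saddle point and the minima on both sides were optimised at B3LYP-D3(BJ)/def2-SVP, and each of the other levels is a single point on those structures. How high is the barrier, and how far does the number differ from level to level? What does the reaction energy come to at each level? Unless something else is named, barriers are counted from the reactant at its lowest located minimum and given in electronic energy, in the gas phase, at B3LYP-D3(BJ)/def2-SVP.

The shifts come first. The opening single point differs from the geometry's level in both functional and basis set. From B3LYP-D3(BJ)/def2-SVP to M06-2X/def2-TZVP//B3LYP-D3(BJ)/def2-SVP the barrier, counted from the reactant at its lowest located minimum, moves by 0.2 kcal/mol: the two values count as about the same; both barriers are in electronic energy in the gas phase. The next level keeps the basis set of the geometry and changes the functional. From B3LYP-D3(BJ)/def2-SVP to PBE0-D3(BJ)/def2-SVP//B3LYP-D3(BJ)/def2-SVP the barrier, counted from the reactant at its lowest located minimum, rises by 8.1 kcal/mol; both barriers are in electronic energy in the gas phase. That same functional then appears with another basis set. From B3LYP-D3(BJ)/def2-SVP to PBE0-D3(BJ)/def2-TZVP//B3LYP-D3(BJ)/def2-SVP the barrier, counted from the reactant at its lowest located minimum, rises by 5.9 kcal/mol; both barriers are in electronic energy in the gas phase. The last level again differs from the geometry's level in both functional and basis set. From B3LYP-D3(BJ)/def2-SVP to ωB97X-D/6-311+G(d,p)//B3LYP-D3(BJ)/def2-SVP the barrier, counted from the reactant at its lowest located minimum, moves by 0.8 kcal/mol: the two values count as about the same; both barriers are in electronic energy in the gas phase.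

Now the barriers themselves, in the same order, with the geometry's own level at the head. Keeping the structures of the saddle point and of the minima on both sides as B3LYP-D3(BJ)/def2-SVP gave them, the barrier in electronic energy above the reactant at its lowest located minimum in the gas phase is 31.5 kcal/mol at B3LYP-D3(BJ)/def2-SVP, 31.7 kcal/mol at M06-2X/def2-TZVP, 39.6 kcal/mol at PBE0-D3(BJ)/def2-SVP, 37.4 kcal/mol at PBE0-D3(BJ)/def2-TZVP and 32.3 kcal/mol at ωB97X-D/6-311+G(d,p).

The right side of the reaction holds two molecules, `C[Si](C)(C)CC(=O)C(F)=C=O` and `[C-]#[O+]`. For the energy of the whole step, the calculation arrives at a 28.8 kcal/mol reaction energy at B3LYP-D3(BJ)/def2-SVP in the gas phase, in electronic energy, between the separate, relaxed molecules of the two sides. Beside it stands a 22.3 kcal/mol reaction energy at M06-2X/def2-TZVP//B3LYP-D3(BJ)/def2-SVP in the gas phase, in electronic energy, between the separate, relaxed molecules of the two sides. Then come a 37.4 kcal/mol reaction energy at PBE0-D3(BJ)/def2-SVP//B3LYP-D3(BJ)/def2-SVP in the gas phase, in electronic energy, between the separate, relaxed molecules of the two sides and a 33.0 kcal/mol reaction energy at PBE0-D3(BJ)/def2-TZVP//B3LYP-D3(BJ)/def2-SVP in the gas phase, in electronic energy, between the separate, relaxed molecules of the two sides. The series ends with a 23.4 kcal/mol reaction energy at ωB97X-D/6-311+G(d,p)//B3LYP-D3(BJ)/def2-SVP in the gas phase, in electronic energy, between the separate, relaxed molecules of the two sides.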